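`C[N:7](C[C:6](N)=[O:5])[C:1]#N`

Four atoms carry the whole event: C1, N7, C6 and O5, which at the saddle point close into a ring of four reacting atoms. What has to be known about them? Start with the drawn reactant, `C[N:7](C[C:6](N)=[O:5])[C:1]#N`. N7 bears a methyl group, the cyano carbon C1 and a methylene group, and that methylene group leads on to the amide carbon C6, which is double-bonded to O5 and holds an amino group.

Now the product, `C[N:7]1C[C@@:6]1(N)[O:5][C:1]#N`. The cyano group has left nitrogen and sits on oxygen. N7-C1 breaks. C1-O5 forms. N7-C6 forms as well, and C6-O5 drops to a single bond. In the drawn product N7, the methylene carbon and C6 make up a three-membered ring, with the amino group and the oxygen that carries the cyano group both on C6.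

What does such a migration cost, and how does the product compare in energy with the starting amide? A question of that kind needs a convention laid down in advance: unless something else is named, an energy here is an electronic energy at B3LYP-D3(BJ)/def2-SVP in the gas phase, and a barrier is counted from the minimum at the reactant end of the path.

At the level that supplied the geometries, the search along the path ends with a barrier of 84.3 kcal/mol in electronic energy above the minimum at the reactant end of the path at B3LYP-D3(BJ)/def2-SVP in the gas phase. Between the two ends of the path the same treatment yields a 46.3 kcal/mol reaction energy in electronic energy between the minima at the two ends of the path at B3LYP-D3(BJ)/def2-SVP in the gas phase.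

A sceptic then asks how much of this number belongs to the molecule and how much to the level. The saddle point and the minima on both sides stay as optimised, and each further level is a single point on them.

What happens when the dispersion correction is taken away? The answer is a barrier of 84.6 kcal/mol in electronic energy above the minimum at the reactant end of the path at B3LYP/def2-SVP//B3LYP-D3(BJ)/def2-SVP in the gas phase, and in electronic energy in the gas phase, the change from B3LYP-D3(BJ)/def2-SVP to B3LYP/def2-SVP//B3LYP-D3(BJ)/def2-SVP moves the barrier, counted from the minimum at the reactant end of the path, by 0.3 kcal/mol, which counts as about the same. For the reaction the result is a 45.9 kcal/mol reaction energy in electronic energy between the minima at the two ends of the path at B3LYP/def2-SVP//B3LYP-D3(BJ)/def2-SVP in the gas phase.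

What does the next level in the series say? It returns a barrier of 81.2 kcal/mol in electronic energy above the minimum at the reactant end of the path at M06-2X/def2-TZVP//B3LYP-D3(BJ)/def2-SVP in the gas phase. Set against the starting value, in electronic energy in the gas phase, the change from B3LYP-D3(BJ)/def2-SVP to M06-2X/def2-TZVP//B3LYP-D3(BJ)/def2-SVP lowers the barrier, counted from the minimum at the reactant end of the path, by 3.1 kcal/mol. Beside it stands a 40.7 kcal/mol reaction energy in electronic energy between the minima at the two ends of the path at M06-2X/def2-TZVP//B3LYP-D3(BJ)/def2-SVP in the gas phase.

One level remains to be asked. Here the single points give a barrier of 81.2 kcal/mol in electronic energy above the minimum at the reactant end of the path at ωB97M-V/def2-TZVP//B3LYP-D3(BJ)/def2-SVP in the gas phase, along with a 43.3 kcal/mol reaction energy in electronic energy between the minima at the two ends of the path at ωB97M-V/def2-TZVP//B3LYP-D3(BJ)/def2-SVP in the gas phase. As for the distance from the geometry's own level, in electronic energy in the gas phase, the change from B3LYP-D3(BJ)/def2-SVP to ωB97M-V/def2-TZVP//B3LYP-D3(BJ)/def2-SVP lowers the barrier, counted from the minimum at the reactant end of the path, by 3.1 kcal/mol.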